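I read the drawing group by group: `C=C[C:7]#[N+:6][O-:3].CC(C)(C)[C:2]#[CH:9]>>C=C[c:7]1[n:6][o:3][cH:9][c:2]1C(C)(C)C`. C7 carries a vinyl group and is joined to N6 by a triple bond. N6 bears the positive charge. O3 sits on N6 and bears the negative charge. In the other molecule, C2 carries a tert-butyl group and C9 carries one hydrogen. C2-C9 is a triple bond. That is the left side.

Now the right side. The product holds a ring of five atoms. I walk round it: C7, N6, O3, C9, C2, and back to C7. The vinyl group stays on C7. The tert-butyl group stays on C2. The hydrogen stays on C9. The product is drawn with no formal charges. I am done with the groups.

The step drawn here, read from left to right, is a 1,3-dipolar cycloaddition of a nitrile oxide to an alkyne.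

Two bonds form: C7-C2 and O3-C9. I check that against the ring. C7 ends up joined to N6 and to C2. O3 ends up joined to N6 and to C9. N6 and O3 stay joined, and so do C2 and C9. The connectivity is settled, and I move on to the path.

Two conventions come next. Unless the sentence names something else, read every energy as electronic energy at B3LYP-D3(BJ)/def2-SVP in the gas phase and every barrier as measured from the complex of the two partners. Also, charges are IAO charges and bond orders are Wiberg bond orders in the IAO basis.

I put my eye on C7 and C2, and on O3 and C9. Once 1% of the stretch of the path in which the bonds change lies behind, the electronic energy at B3LYP-D3(BJ)/def2-SVP in the gas phase has come to 14.7 kcal/mol above the complex of the two partners; C7-C2 measures 2.64 Å (bond order 0.06), O3-C9 measures 2.47 Å (0.07).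

Where does the transition state lie? The transition state comes at 27% of the stretch of the path in which the bonds change.

How high is it? In the calculation this climb is a barrier that comes to 20.3 kcal/mol above the complex of the two partners, in electronic energy at B3LYP-D3(BJ)/def2-SVP in the gas phase. Beside it I set a barrier that comes to 23.1 kcal/mol above the complex of the two partners, in electronic energy at ωB97M-V/def2-TZVP//B3LYP-D3(BJ)/def2-SVP in the gas phase.

How far have the two forming bonds come at the transition state? At the transition state the two forming bonds stand, on average, at 21% of their change in bond order; under 40% counts as early and over 60% as late, so it is early; the per cent of the stretch measures something else, the place on the way.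

I note the shape of the whole path and commit to it. The path has a single stage.

I go on along the path and return to C7-C2 and O3-C9. Once 77% of the stretch of the path in which the bonds change lies behind, the electronic energy at B3LYP-D3(BJ)/def2-SVP in the gas phase has come to 25.5 kcal/mol below the complex of the two partners; C7-C2 measures 1.76 Å (bond order 0.94), O3-C9 measures 1.67 Å (0.87).

From the point at 77% of that stretch the energy has 46.5 kcal/mol yet to fall to the minimum at the product end of the path. The calculation gives a reaction energy of -72.0 kcal/mol between the minima at the two ends of the path, in electronic energy at B3LYP-D3(BJ)/def2-SVP in the gas phase.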